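Student: How high is the barrier when `CC(=O)NC(=O)O` falls apart into `CC(=O)O` and `N=C=O`, and what does the transition state look like?

Tutor: Let us begin with what a forecaster could see, and what not. It had the drawn structures, the list of bonds that change, and the level and medium that were asked for. It had no energy, no length and no bond order from any calculation. With labels the step is `C[C:7](=O)[NH:2][C:8](=O)[OH:6]>>C[C:7](=O)[OH:6].O=[C:8]=[NH:2]`.

Read the structures yourself to start with. N2 sits between two carbonyl carbons, C7 of the acetyl group and C8 of the carboxyl group. C8 carries the hydroxyl oxygen O6. In the products O6 is bonded to C7, so C7-O6 forms. N2-C7 breaks and C8-O6 breaks. The hydrogen on O6 is still on O6 in the acetic acid, and the hydrogen on N2 is still on N2 in the other product. The reacting atoms C7, N2, C8 and O6 close a ring of four atoms at the transition state.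

Now the forecast. The forecaster reasoned that the hydroxyl hydrogen stays where it is, so that no proton relay would ease the step. It therefore expected a demanding four-centre migration of oxygen between two carbonyl carbons. The forecaster thought that the acetyl carbonyl would help the attack of O6 on C7. The forecaster argued that the nitrogen would give up its sharing of the lone pair with both carbonyl groups, and that this would cost energy. For the barrier it would start from the range it judged typical of four-centre oxygen migrations with cleavage of a carbon-nitrogen bond. The forecaster reasoned that two closed-shell fragments and polar breaking bonds should put this case a little under the middle of that range. As to the look of the transition state, it expected a central one. The forecaster pictured the two bonds of O6 as stretched to a similar extent, with the forming one expected to be slightly the longer.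

Then the calculation, one thing after the other, beginning with geometry. O6 has to travel from C8 to C7, and the bond it makes is the natural place to start. The optimised saddle point has C7-O6 at 1.66 Å at the transition state, against C7-O6 at 1.34 Å at the product end of the path. On that distance, the blind forecast of 1.85 Å for C7-O6 at the transition state is 0.19 Å longer than the calculated value.

Next comes the bond that O6 gives up. Its starting value is C8-O6 at 1.35 Å at the reactant end of the path, and the saddle point shows C8-O6 at 1.69 Å at the transition state. The forecast of 1.80 Å for C8-O6 is 0.11 Å longer than the calculated value and counts as a hit.

The third bond of the ring is the amide bond. It goes from N2-C7 at 1.41 Å at the reactant end of the path to N2-C7 at 1.93 Å at the transition state.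

How far has each bond come? A word on the measure is needed here: the bond orders are of Wiberg's kind, in the IAO basis and the charges are IAO charges, at B3LYP-D3(BJ)/def2-SVP. By that measure C7-O6 has covered 50% of the way to its product bond order at the transition state, and C8-O6 has covered 52% of the way to its product bond order. For the amide bond, N2-C7 has covered 65% of the way to its product bond order. The fourth side of the ring is N2-C8 with a bond order of 1.52. Over the whole set, the three forming and breaking bonds have made 55% of their change in bond order on average. Where that places the saddle point along the path: the blind forecast that the transition state would be central holds: the transition state is central.

Last, the height you asked about. The convention for energies: the level is M06-2X/def2-TZVP//B3LYP-D3(BJ)/def2-SVP in the gas phase and the energies are given in electronic energy, unless something else is named; a barrier is counted from the minimum at the reactant end of the path. The products lie at a 9.7 kcal/mol reaction energy in electronic energy between the minima at the two ends of the path at M06-2X/def2-TZVP//B3LYP-D3(BJ)/def2-SVP in the gas phase. The climb to the four-membered ring comes out as a 60.9 kcal/mol barrier in electronic energy above the minimum at the reactant end of the path at M06-2X/def2-TZVP//B3LYP-D3(BJ)/def2-SVP in the gas phase. Concerning this height, the blind forecast of 42.0 kcal/mol for the barrier in electronic energy above the minimum at the reactant end of the path at M06-2X/def2-TZVP//B3LYP-D3(BJ)/def2-SVP in the gas phase lies 18.9 kcal/mol under the calculated value.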